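The reactant `[H]/N=[CH:3]\[O:4][N:2](C)C` has an imine carbon, C3, that carries one hydrogen, is doubly bonded to a nitrogen bearing a hydrogen, and is singly bonded to the oxygen O4. That oxygen is in turn bonded to N2, an amine nitrogen with two methyl groups. The three labelled atoms therefore stand in a row, with O4 in the middle and with N2 and C3 as its two neighbours.

In the product `[H]/N=[CH:3]\[N+:2](C)(C)[O-:4]` the row has a new middle atom. N2 now holds C3, both methyl groups and O4, and it is drawn with a positive formal charge. O4 is bonded to N2 alone and is drawn with a negative formal charge. The bond between N2 and O4 is present on both sides of the arrow, and so is the imine double bond.

Two bonds make up the whole change. N2-C3 forms. C3-O4 breaks. The carbon moves from the oxygen to the nitrogen next to it, and so the reacting atoms close a ring of three at the transition state.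

What is open can be put as questions. Where do the atoms stand, and what is the energy, at a point near the reactant end of the path? Where on the path does the transition state lie? How long are the two changing bonds there, and what are their bond orders? How high is the barrier?

Two conventions come in ahead of any number. For the energies, what follows is electronic energy at B3LYP-D3(BJ)/def2-SVP in the gas phase wherever nothing else is named, with each barrier counted from the minimum at the reactant end of the path. For the bonds, bond orders are Wiberg bond orders in the IAO basis and charges are IAO charges.

The place to look near the reactant end is the gap between N2 and C3, two atoms that share no bond in the drawn reactant, and beside it the carbon-oxygen bond that is still drawn as a single bond. The calculation gives that at 25% of the stretch of the path in which the bonds change the electronic energy at B3LYP-D3(BJ)/def2-SVP in the gas phase is 14.1 kcal/mol above the minimum at the reactant end of the path, with N2-C3 at 2.12 Å (bond order 0.06), C3-O4 at 1.39 Å (0.94).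

How many stages does the path have? According to the calculation, the path has a single stage.

Where does each of the two bonds reach the midpoint of its own change? For the new bond, N2-C3 reaches half of its change at 69% of the stretch of the path in which the bonds change. For the old one, C3-O4 reaches half of its change at 75% of that stretch.

Next comes the top of the path, where all three ring atoms are held to one another. The things to look at are again the two distances to C3 and the two bond orders that go with them. The calculation gives that at 80% of the stretch of the path in which the bonds change the electronic energy at B3LYP-D3(BJ)/def2-SVP in the gas phase is 43.3 kcal/mol above the minimum at the reactant end of the path, with N2-C3 at 1.58 Å (bond order 0.65), C3-O4 at 1.71 Å (0.47).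

Is this point the transition state itself? In the calculation, the transition state comes at 80% of the stretch of the path in which the bonds change. As for its character, judged by how far the bond changes have come, the transition state is late.

The last question is the height of the climb from the reactant minimum to this ring of three. On the geometries of the path the calculation gives a 43.3 kcal/mol barrier in electronic energy above the minimum at the reactant end of the path at B3LYP-D3(BJ)/def2-SVP in the gas phase. With the energy taken again on the same geometries, the calculation gives a 41.6 kcal/mol barrier in electronic energy above the minimum at the reactant end of the path at ωB97M-V/def2-TZVP//B3LYP-D3(BJ)/def2-SVP in the gas phase.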